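I start with what is drawn. One partner is `C=CC[N:2]=[N+:6]=[N-:1]`. It holds a chain of three nitrogens. N2 carries the allyl group through a methylene carbon. N6 sits in the middle and bears the formal positive charge. N1 is the open end and bears the formal negative charge.

The other partner is `NC(=O)[CH:3]=[CH2:9]`. It has a carbon-carbon double bond. C3 carries the primary amide group. C9 is the unsubstituted methylene end.

The product is `C=CC[N:2]1[N:6]=[N:1][CH2:9][C@@H:3]1C(N)=O`. I trace its ring: N2, N6, N1, C9, C3, and back to N2. That is a ring of five atoms as drawn. The allyl group still hangs on N2. The amide still hangs on C3, which is now a stereocentre.

Now the bonds. N2-C3 forms. N1-C9 forms. C3-C9 drops to a single bond. N2-N6 drops to a single bond. The formal charges on N6 and N1 are gone in the product. The substituted nitrogen ends up next to the substituted carbon. The bare nitrogen end meets the bare methylene end.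

The allyl group has a double bond of its own. It appears unchanged on both sides, and I leave it alone.

At the saddle point the reacting atoms form a ring of five atoms, and the amide carbonyl group is s-trans to the reacting double bond beside it.

My questions are these. Does the ring close in a single pass, or is there a stop on the way? Where on the path does the transition state lie? How high is the barrier? How far has each new bond come at a given point?

I need conventions before any number. For the energies, the level is B3LYP-D3(BJ)/def2-SVP in the gas phase and the energies are given in electronic energy, unless something else is named; a barrier is counted from the complex of the two partners. For the bonds, bond orders are Wiberg bond orders in the IAO basis.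

I take the question of the stops, and the calculation finds that the path runs in one stage.

Now I walk along the path from the reactant end. I watch the two gaps, from N2 to C3 and from N1 to C9. On the way to the top, at 25% of the stretch of the path in which the bonds change the electronic energy at B3LYP-D3(BJ)/def2-SVP in the gas phase is 13.0 kcal/mol above the complex of the two partners, with N2-C3 at 2.33 Å (bond order 0.13), N1-C9 at 2.38 Å (0.15).

Next I look for the top itself. Computed, the transition state comes at 48% of the stretch of the path in which the bonds change. By another measure, judged by how far the bond changes have come, the transition state is early.

How high is that top? The path itself has a barrier of 17.0 kcal/mol in electronic energy above the complex of the two partners at B3LYP-D3(BJ)/def2-SVP in the gas phase. A second treatment on the same geometries gives a barrier of 21.9 kcal/mol in electronic energy above the complex of the two partners at ωB97M-V/def2-TZVP//B3LYP-D3(BJ)/def2-SVP in the gas phase.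

Where does each new bond reach its midpoint? In the calculation, N2-C3 is half changed at 61% of the stretch of the path in which the bonds change, and N1-C9 is half changed at 55% of that stretch.

Then I go on to the product end. What is there to look at? The same two contacts, now as ring bonds, and the energy against the starting complex. Close to the end, at 98% of the stretch of the path in which the bonds change the electronic energy at B3LYP-D3(BJ)/def2-SVP in the gas phase is 12.6 kcal/mol below the complex of the two partners, with N2-C3 at 1.60 Å (bond order 0.87), N1-C9 at 1.55 Å (0.95).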